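What has to be made and what has to be broken in `C[N:9]1[C:2](=[O:5])[C:1](=[O:3])[CH:10]=[C:8]1c1ccc(-c2ncco2)cc1>>C/[N:9]=[C:8](\c1ccc(-c2ncco2)cc1)[CH:10]=[C:1]=[O:3].[C-:2]#[O+:5]`? Two bonds break, N9-C2 and C2-C1, and no new bond forms between atoms that were apart. Look at the left side, `C[N:9]1[C:2](=[O:5])[C:1](=[O:3])[CH:10]=[C:8]1c1ccc(-c2ncco2)cc1`: a ring of five atoms, N9, C2, C1, C10 and C8. N9 bears the methyl group, C8 bears the aryl group, C2 bears O5 and C1 bears O3. Cut N9-C2 and C2-C1, and C2 leaves the ring with O5 as `[C-]#[O+]`. What stays behind is the open chain `C/[N:9]=[C:8](/[CH:10]=[C:1]=[O:3])c1ccc(-c2ncco2)cc1`. The drawn structures ask for other changes along that chain: N9-C8 rises to a double bond, C1-C10 rises to a double bond, and C10-C8 drops to a single bond; in the fragment that leaves, C2-O5 rises to a triple bond. The step drawn here, read from left to right, is a loss of carbon monoxide from a pyrrole-2,3-dione to an imidoylketene.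

All of that is bookkeeping from the drawing. It says nothing yet on energy, and a sceptic wants to know what a calculation can be asked. Where was the saddle point found? Its geometry, and those of the minima on both sides, were optimised at B3LYP-D3(BJ)/def2-SVP, and every other level here is a single point on those geometries. Two questions stay open. How high is the barrier? And how far does that number differ from one level to another? Barriers are counted from the reactant at its lowest located minimum; unless something else is named they are given in electronic energy, in the gas phase, at B3LYP-D3(BJ)/def2-SVP.

Before any barrier itself, what does a change of level do to it? Take the first of the other levels: going from B3LYP-D3(BJ)/def2-SVP to ωB97M-V/def2-TZVP//B3LYP-D3(BJ)/def2-SVP, in electronic energy in the gas phase, lowers the barrier, counted from the reactant at its lowest located minimum, by 2.2 kcal/mol. The remaining level has a functional and a basis set of its own, and here going from B3LYP-D3(BJ)/def2-SVP to ωB97X-D/6-311+G(d,p)//B3LYP-D3(BJ)/def2-SVP, in electronic energy in the gas phase, raises the barrier, counted from the reactant at its lowest located minimum, by 1.2 kcal/mol.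

With the shifts in hand, the sceptic can ask for the barriers themselves, level by level. The geometry's own level gives the ring opening a barrier of 45.5 kcal/mol in electronic energy above the reactant at its lowest located minimum at B3LYP-D3(BJ)/def2-SVP in the gas phase. Next, the step has a barrier of 43.3 kcal/mol in electronic energy above the reactant at its lowest located minimum at ωB97M-V/def2-TZVP//B3LYP-D3(BJ)/def2-SVP in the gas phase. The third level brings a barrier of 46.7 kcal/mol in electronic energy above the reactant at its lowest located minimum at ωB97X-D/6-311+G(d,p)//B3LYP-D3(BJ)/def2-SVP in the gas phase.

One question remains: where do the separated products stand against the reactant? The geometry's own level gives a reaction energy in electronic energy between the separate, relaxed molecules of the two sides at B3LYP-D3(BJ)/def2-SVP in the gas phase that comes to 41.9 kcal/mol. Next comes a reaction energy in electronic energy between the separate, relaxed molecules of the two sides at ωB97M-V/def2-TZVP//B3LYP-D3(BJ)/def2-SVP in the gas phase that comes to 30.8 kcal/mol. The third level brings a reaction energy in electronic energy between the separate, relaxed molecules of the two sides at ωB97X-D/6-311+G(d,p)//B3LYP-D3(BJ)/def2-SVP in the gas phase that comes to 35.3 kcal/mol.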